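`[CH2:2]=[CH:9][CH:7]=[CH2:1].Fc1ccc(C[CH:5]=[O:3])cc1`

In the aldehyde partner, the carbonyl carbon C5 carries one hydrogen and a methylene group, and that methylene links it to a benzene ring with fluorine in the para position. The carbonyl oxygen O3 bears no substituent. The diene partner carries no substituent either: C2 and C1 are bare methylene ends, joined through C9 and C7. The step as drawn is `[CH2:2]=[CH:9][CH:7]=[CH2:1].Fc1ccc(C[CH:5]=[O:3])cc1>>Fc1ccc(C[C@H:5]2[CH2:2][CH:9]=[CH:7][CH2:1][O:3]2)cc1`. The step drawn here, read from left to right, is a hetero-Diels-Alder reaction of a diene with a heterodienophile.

Two bonds form, C2-C5 and C1-O3. C5-O3 drops to a single bond, C2-C9 and C7-C1 each drop to a single bond, and C9-C7 rises to a double bond. The product is a six-membered ring containing O3, with the fluorinated benzyl group on C5. The saddle point and the minima on both sides were optimised at B3LYP-D3(BJ)/def2-SVP, and every other level here is a single point on those geometries. At this exo saddle point, the reacting atoms form a ring of six atoms.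

How high is the barrier, what is the reaction energy, and how far do these numbers differ from level to level? Unless the sentence names something else, read every energy as electronic energy at B3LYP-D3(BJ)/def2-SVP in the gas phase and every barrier as measured from the separated molecules. The level of the optimisation yields a reaction energy of -28.3 kcal/mol at B3LYP-D3(BJ)/def2-SVP in the gas phase, in electronic energy, between the separate, relaxed molecules of the two sides. What does each level give for the barrier? Keeping the structures of the saddle point and of the minima on both sides as B3LYP-D3(BJ)/def2-SVP gave them, the barrier in electronic energy above the separated molecules in the gas phase is 18.7 kcal/mol at B3LYP-D3(BJ)/def2-SVP, 23.2 kcal/mol at B3LYP-D3(BJ)/def2-TZVP, 24.8 kcal/mol at M06-2X/def2-TZVP, 16.7 kcal/mol at PBE0-D3(BJ)/def2-SVP, 25.0 kcal/mol at ωB97M-V/def2-TZVP and 26.2 kcal/mol at ωB97X-D/def2-TZVP.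

Consider the basis set alone, with the functional of the optimisation kept: going from B3LYP-D3(BJ)/def2-SVP to B3LYP-D3(BJ)/def2-TZVP//B3LYP-D3(BJ)/def2-SVP, in electronic energy in the gas phase, raises the barrier, counted from the separated molecules, by 4.5 kcal/mol. That single point yields a reaction energy of -20.6 kcal/mol at B3LYP-D3(BJ)/def2-TZVP//B3LYP-D3(BJ)/def2-SVP in the gas phase, in electronic energy, between the separate, relaxed molecules of the two sides.

Now exchange the functional and keep the basis set of the optimisation: going from B3LYP-D3(BJ)/def2-SVP to PBE0-D3(BJ)/def2-SVP//B3LYP-D3(BJ)/def2-SVP, in electronic energy in the gas phase, lowers the barrier, counted from the separated molecules, by 2.0 kcal/mol. For the reaction, this single point gives a reaction energy of -37.0 kcal/mol at PBE0-D3(BJ)/def2-SVP//B3LYP-D3(BJ)/def2-SVP in the gas phase, in electronic energy, between the separate, relaxed molecules of the two sides.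

Three further levels use the basis set of the first single point, each with a functional of its own. Going from B3LYP-D3(BJ)/def2-SVP to M06-2X/def2-TZVP//B3LYP-D3(BJ)/def2-SVP, in electronic energy in the gas phase, raises the barrier, counted from the separated molecules, by 6.1 kcal/mol. Beside this shift stands a reaction energy of -28.6 kcal/mol at M06-2X/def2-TZVP//B3LYP-D3(BJ)/def2-SVP in the gas phase, in electronic energy, between the separate, relaxed molecules of the two sides. The next of the three is a separate case: going from B3LYP-D3(BJ)/def2-SVP to ωB97X-D/def2-TZVP//B3LYP-D3(BJ)/def2-SVP, in electronic energy in the gas phase, raises the barrier, counted from the separated molecules, by 7.5 kcal/mol. Its single point yields a reaction energy of -26.9 kcal/mol at ωB97X-D/def2-TZVP//B3LYP-D3(BJ)/def2-SVP in the gas phase, in electronic energy, between the separate, relaxed molecules of the two sides. For the remaining level, going from B3LYP-D3(BJ)/def2-SVP to ωB97M-V/def2-TZVP//B3LYP-D3(BJ)/def2-SVP, in electronic energy in the gas phase, raises the barrier, counted from the separated molecules, by 6.3 kcal/mol. The reaction there comes out with a reaction energy of -28.2 kcal/mol at ωB97M-V/def2-TZVP//B3LYP-D3(BJ)/def2-SVP in the gas phase, in electronic energy, between the separate, relaxed molecules of the two sides.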